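One group is all that differs between today's two reactions: a dimethylcarbamoyl group on one aldehyde, a fluorine on the other. Here is the aldehyde of the dimethylcarbamoyl member, `CN(C)C(=O)C[CH:2]=[O:6]`, and here is that of the fluoro member, `FC[CH:2]=[O:6]`. Both meet the same diene, `Br/[CH:4]=[CH:3]/[CH:7]=[CH2:5]`.

Where does the change sit? Read the full reaction of the dimethylcarbamoyl member: `Br/[CH:4]=[CH:3]/[CH:7]=[CH2:5].CN(C)C(=O)C[CH:2]=[O:6]>>CN(C)C(=O)C[C@@H:2]1[CH2:5][CH:7]=[CH:3][C@H:4](Br)[O:6]1`. You can see that C5-C2 forms and C4-O6 forms, and the product has a six-membered ring. C2-O6, C3-C4 and C5-C7 drop to single bonds, and C7-C3 rises to a double bond. Now find the group. It stands on the methylene carbon next to C2, and that methylene carbon gains no bond of its own. C2 lies between that carbon and O6, while C4, the carbon with the bromine, belongs to the diene.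

That leaves you with some open questions. What does exchanging the group do to the barrier? Does C5-C2, formed at the carbon next to the changed position, respond in one way and C4-O6 in another? For the energies, unless the sentence names something else, read every energy as electronic energy at ωB97M-V/def2-TZVP on geometries from B3LYP-D3(BJ)/def2-SVP in the gas phase and every barrier as measured from the separated molecules.

So, how high is the barrier in each case? In the calculation, from the dimethylcarbamoyl member to the fluoro member the barrier in electronic energy above the separated molecules at ωB97M-V/def2-TZVP//B3LYP-D3(BJ)/def2-SVP in the gas phase goes down by 2.1 kcal/mol, from 23.9 kcal/mol to 21.8 kcal/mol.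

Now look at the two transition states and judge them for yourself. Both have the reacting atoms in a ring of six atoms, and both are endo. For the bonds, by bond order is meant the Wiberg bond order in the IAO basis, at B3LYP-D3(BJ)/def2-SVP.

Begin with the dimethylcarbamoyl member: how do its two new bonds stand against each other? In the optimised structure, at the transition state of the dimethylcarbamoyl member, C4-O6 is less advanced than C5-C2. Ask the same of the fluoro member, and you find that at the transition state of the fluoro member, C5-C2 is further along than C4-O6.

How far have the bonds come, and how evenly do they change? Set the members side by side: the two members are about the same in the mean share of their change in bond order that the two forming bonds have made, the share of its change in bond order that C5-C2 has made, the share of its change in bond order that C4-O6 has made and the synchronicity, all at the transition state. And where on the path do these structures stand? Here the transition state is early in both members.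

Where does the step end? On the product side, the reaction energy in electronic energy between the separate, relaxed molecules of the two sides at ωB97M-V/def2-TZVP//B3LYP-D3(BJ)/def2-SVP in the gas phase for the dimethylcarbamoyl member, -33.5 kcal/mol, and that for the fluoro member, -33.4 kcal/mol, are about the same.

Return once more to the barriers, and compare the pair from the calculation that supplied the geometries: the barrier in electronic energy above the separated molecules at B3LYP-D3(BJ)/def2-SVP in the gas phase for the dimethylcarbamoyl member, 18.8 kcal/mol, is higher than that for the fluoro member, 16.2 kcal/mol.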